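Here are the structures on the board, colleagues: `c12ccc(cc2nc(N[C:8]([O:4][C:3](C)([CH3:5])C)=[O:1])s1)OCc1ccccc1>>C[C:3](=[CH2:5])C.n1c2cc(ccc2sc1N[C:8](=[O:4])[OH:1])OCc1ccccc1`. The forecaster thought of a concerted cyclic elimination in which O1 would reach back and take H5 from C5 while C3-O4 would break. Read left to right, the step is a loss of isobutene from a tert-butyl carbamate.

The forecaster expected a strongly polar transition state with C3-O4 running well ahead of the transfer of H5. It reasoned that tertiary C3 would carry positive charge very well. The forecaster reasoned that the carbamate would take up negative charge over O1, O4 and C8. It pictured something like a tight ion pair at the transition state. On that picture C3-O4 should be stretched far beyond its normal length. The forecaster expected C5-H5 to be only moderately extended because the methyl hydrogens of a cationic unit would be acidic and O1 would be a strong base.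

The forecaster judged that the ring on the carbamate nitrogen would pull electron density from that nitrogen. That pull should make the departing carbamate a somewhat better leaving group and should lower the barrier a little. The remote benzyloxy group should have almost no effect. The forecaster argued that charge separation would find no stabilization in the gas phase and that the elimination should be slow. The forecaster concluded with one figure for the barrier and one length for each of the two breaking bonds.

Before any number, we read the board once more. O1-H5 forms, while C3-O4 and C5-H5 break. C3 carries two methyl groups beside C5 and O4, and C8 carries O1, O4 and the nitrogen on the ring. In the drawn products C3-C5 and O4-C8 are double bonds and C8-O1 is a single bond.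

Now we go to the calculation. The neural network potential OrbMol v2 provided both geometries and energies. The potential approximates ωB97M-V with def2-TZVPD. Each electronic energy carries a correction from a small network trained on like steps at the potential's target DFT level. The measure is gas-phase electronic energy, from the minimum on the reactant side.

How high is the barrier for this step? The computation gives a barrier of 42.0 kcal/mol. The blind forecast of 39.0 kcal/mol for the barrier was 3.0 kcal/mol too low. For the balance between the two sides we have an energy change of 13.7 kcal/mol from start to end of the path, where the products lie together as one complex. The path began from one starting conformer.

Let us look at the transition state bond by bond. GFN2-xTB yielded the Wiberg bond orders. The two bonds to H5 show C5-H5 with a bond order of 0.55 at the saddle and O1-H5 with a bond order of 0.26. Around C8 we read C8-O1 with a bond order of 1.37 and O4-C8 with a bond order of 1.46. Around C3 we have C3-O4 with a bond order of 0.16 and C3-C5 with a bond order of 1.37.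

Now the distances. For the bond at the tertiary carbon the optimised structures give C3-O4 measuring 1.47 Å at the start of the path and C3-O4 at 2.26 Å in the transition structure. The forecast of 2.40 Å for C3-O4 lay 0.14 Å too long. The new bond to oxygen appears with O1-H5 measuring 1.43 Å at the saddle and O1-H5 at 0.98 Å at the product end of the path. Then comes the carbon-hydrogen bond, with C5-H5 measuring 1.09 Å at the path's reactant end and C5-H5 at 1.24 Å at the transition state. The guess of 1.25 Å for C5-H5 ended up 0.01 Å too long. Zero-point energy is left out of the electronic energies, while a hydrogen moves in this step.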